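`O=[S:5]1(=O)[CH2:1][CH:7]=[CH:4][C@@H:6]1c1ccc(Cl)cc1`

Take the drawing first, and ask what sits on each reacting atom. S5 carries two oxygens and is bonded to both C1 and C6. C1 is a plain methylene, bonded to S5 and to C7. C6 carries one hydrogen and a para-chlorophenyl group. Between these two ends lie C7 and C4, joined by a double bond. Read as a whole, the reactant `O=[S:5]1(=O)[CH2:1][CH:7]=[CH:4][C@@H:6]1c1ccc(Cl)cc1` is a five-membered ring with sulfur as one of its members.

What comes out of it? The products are sulfur dioxide and the diene `[CH2:1]=[CH:7]/[CH:4]=[CH:6]\c1ccc(Cl)cc1`, and the aryl group stays on C6. Which bonds must change? C1-S5 and C6-S5 break. Both bonds to sulfur go in this step, so the ring opens and sulfur leaves with its two oxygens. C1-C7 rises to a double bond, C4-C6 rises to a double bond, and C7-C4 drops to a single bond.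

What would you expect from these structures alone? The forecaster reasoned that both carbon-sulfur bonds would break in a single concerted event through one transition state. It expected the two bonds to be unequal. The forecaster argued that the aryl ring would help C6 as C6-S5 lengthened. A plain methylene like C1 would have no such help. C6-S5 should therefore change before C1-S5. The aryl group should also bring the barrier down somewhat. The forecaster reasoned that the fragmentation would run uphill, with two sigma bonds traded for one pi bond and free sulfur dioxide. The forecaster judged the height of the barrier from these considerations. The transition state should sit near the middle of the path.

Now walk along the path with me. Unless something else is named, an energy here is an electronic energy at B3LYP-D3(BJ)/def2-SVP in the gas phase, and a barrier is counted from the minimum at the reactant end of the path. By bond order is meant the Wiberg bond order in the IAO basis. Begin near the reactant end and look at the two bonds to sulfur: 3% into the stretch of the path in which the bonds change, the electronic energy at B3LYP-D3(BJ)/def2-SVP in the gas phase stands at 4.3 kcal/mol above the minimum at the reactant end of the path; C1-S5 is 1.86 Å long (bond order 0.73), C6-S5 is 1.98 Å long (0.62).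

Next, look for the top of the climb. Where does it lie? The transition state lies at 51% of the stretch of the path in which the bonds change. The blind forecast that the transition state would be central holds: judged by how far the bond changes have come, the transition state is central.

How high is that top? The calculation arrives at a barrier of 18.5 kcal/mol in electronic energy above the minimum at the reactant end of the path at B3LYP-D3(BJ)/def2-SVP in the gas phase. Beside that figure stands a barrier of 33.8 kcal/mol in electronic energy above the minimum at the reactant end of the path at ωB97M-V/def2-TZVP//B3LYP-D3(BJ)/def2-SVP in the gas phase. For the height, the blind forecast of 32.0 kcal/mol for the barrier in electronic energy above the minimum at the reactant end of the path at B3LYP-D3(BJ)/def2-SVP in the gas phase lies 13.5 kcal/mol over the calculated value.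

Do the two carbon-sulfur bonds change together or one after the other? Each bond has its own place on the path: C6-S5 is half changed at 39% of the stretch of the path in which the bonds change, and C1-S5 is half changed at 52% of that stretch. The blind forecast that C6-S5 would change before C1-S5 along the path has the numbers leaning its way: they put C6-S5 ahead, though not by enough on every measure for a firm call.

Then look at the product end of the stretch, at the same two bonds: 100% into the stretch of the path in which the bonds change, the electronic energy at B3LYP-D3(BJ)/def2-SVP in the gas phase stands at 8.0 kcal/mol above the minimum at the reactant end of the path; C1-S5 is 2.80 Å long (bond order 0.07), C6-S5 is 2.89 Å long (0.04).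

And the profile as a whole? The blind forecast that the path would run in one stage holds: along the path the bonds change in one stage.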